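The bond to be made in `C=C(N)/[C:2](N)=[C:7](/[C:4]#N)[NH2:1]>>C=C(N)[C:2](N)([C:4]#N)[C-:7]=[NH2+:1]` is C2-C4, and the bond to be broken is C7-C4. What is called its class here: steps of two public data sets, computed anew, whose bonds form, break and change in order between the same elements and in the same pattern as this one's. The reactant, `C=C(N)/[C:2](N)=[C:7](\[NH2:1])[C:4]#N`, is an open-chain diene, uncharged at every atom: a methylene end is double-bonded to a carbon that bears an amino group, this carbon is singly bonded to C2, and C2 is double-bonded to C7. C2 carries an amino group of its own. C7 carries two groups beside C2: the cyano group, attached through its carbon C4, and the amino group with N1. The cyano group stands on one end of the C7-C2 double bond, and the step takes it to the other end, a shift between two directly bonded carbons. The nitrogen of the cyano group carries no label, and its triple bond to C4 stands on both sides as drawn. N1 has two hydrogens on both sides, so no hydrogen changes place. At the saddle point, three of the four labelled atoms, C2, C4 and C7, form a ring, and C7-N1, a bond that changes, lies outside it. In the same step C7-C2 drops to a single bond and C7-N1 rises to a double bond. The product, `C=C(N)[C:2](N)([C:4]#N)[C-:7]=[NH2+:1]`, is an isomer of the reactant. Its C2 now bears four groups: the amino group, the cyano group, C7 and the carbon with the amino group and the methylene end. Its C7 has two bonded neighbours, C2 and N1, and bears a formal negative charge, while N1 bears a formal positive charge. Counted from the minimum at the reactant end of the path: electronic energies, gas phase, geometries from B3LYP-D3(BJ)/def2-SVP throughout. This step's barrier is 64.6 kcal/mol at M06-2X/def2-TZVP and 63.6 kcal/mol at ωB97M-V/def2-TZVP: it moves by -1.0 kcal/mol. Eight of ten of the 116 steps of its class computed alike show a move between -1.1 kcal/mol and +0.6 kcal/mol, with a median of -0.3 kcal/mol: this step lies inside that span. The class's median move, -0.3 kcal/mol, is small: what counts on a next step of this class computed alike is the allowance: the barrier at M06-2X/def2-TZVP with the median added came within 0.9 kcal/mol of the barrier at ωB97M-V/def2-TZVP in eight of ten or more of these steps. On this step itself 64.6 kcal/mol with the median added gives 64.3 kcal/mol, 0.7 kcal/mol from the 63.6 kcal/mol at ωB97M-V/def2-TZVP: within that allowance; taken as it is, the barrier at M06-2X/def2-TZVP misses that at ωB97M-V/def2-TZVP by 1.0 kcal/mol; this step is one of the 116 steps counted.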